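`CS(=O)(=O)[N:9]=[N+:6]=[N-:5].COC(=O)O[CH:4]=[CH2:2]`

Two bonds have to be made in this step, N9-C4 and N5-C2, and the reaction as drawn is `CS(=O)(=O)[N:9]=[N+:6]=[N-:5].COC(=O)O[CH:4]=[CH2:2]>>COC(=O)O[C@H:4]1[N:9](S(C)(=O)=O)[N:6]=[N:5][CH2:2]1`. As drawn, from left to right, this step is a 1,3-dipolar cycloaddition of an azide to an alkene. On the left, N9 is the azide nitrogen that carries the sulfonyl group; it is joined to N6, which is joined in turn to the terminal N5. On the alkene side, C4 bears the oxygen of the carbonate group and C2 is the methylene end. The new connections join N9 to C4 and N5 to C2, so each terminus of the azide chain meets one alkene carbon. Among the bonds already present, N9-N6 drops to a single bond, and C4-C2 drops to a single bond. N6-N5 is drawn double on both sides. The formal charges on N6 and N5 in the azide are gone on the right, where every atom is drawn neutral. The product is drawn with a ring of five members. The azide chain supplies three of these ring atoms and the alkene supplies two. The methyl group on sulfur and the methoxy end of the carbonate are drawn alike on both sides. The drawing leaves three matters open: how high the climb is, where the transition state stands on the way, and in what sequence the two new bonds take shape.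

The level is B3LYP-D3(BJ)/def2-SVP in the gas phase, the energies are given in electronic energy and a barrier is counted from the complex of the two partners, unless something else is named; bond orders are Wiberg bond orders in the IAO basis and charges are IAO charges. The atom pairs to watch are N9-C4 and N5-C2: once 3% of the stretch of the path in which the bonds change lies behind, the electronic energy at B3LYP-D3(BJ)/def2-SVP in the gas phase has come to 9.9 kcal/mol above the complex of the two partners; N9-C4 measures 2.53 Å (bond order 0.06), N5-C2 measures 2.54 Å (0.07).

Where does the transition state lie? The transition state comes at 43% of the stretch of the path in which the bonds change. The calculation has a 19.6 kcal/mol barrier at B3LYP-D3(BJ)/def2-SVP in the gas phase, in electronic energy, above the complex of the two partners. Beside it stands a 24.6 kcal/mol barrier at ωB97M-V/def2-TZVP//B3LYP-D3(BJ)/def2-SVP in the gas phase, in electronic energy, above the complex of the two partners. How far have the two forming bonds come there? At the transition state the two forming bonds stand, on average, at 37% of their change in bond order; under 40% counts as early and over 60% as late, so it is early; the per cent of the stretch measures something else, the place on the way. Which of the two, N5-C2 or N9-C4, has come further at that point? At the transition state, N5-C2 is further along than N9-C4.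

And do the two bonds change together, or one after the other? Along the path N5-C2 changes before N9-C4. In figures, N5-C2 has made half of its change by 46% of the stretch of the path in which the bonds change, and N9-C4 has made half of its change by 63% of that stretch. The path has a single stage.

Returning to N9-C4 and N5-C2, once 96% of the stretch of the path in which the bonds change lies behind, the electronic energy at B3LYP-D3(BJ)/def2-SVP in the gas phase has come to 5.6 kcal/mol below the complex of the two partners; N9-C4 measures 1.63 Å (bond order 0.85), N5-C2 measures 1.49 Å (0.98). The point at 96% of that stretch is not the path's end: its energy stands 11.5 kcal/mol above the minimum at the product end of the path. The calculation gives a -17.1 kcal/mol reaction energy at B3LYP-D3(BJ)/def2-SVP in the gas phase, in electronic energy, between the minima at the two ends of the path.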